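`Fc1ccccc1[C@H:7]([CH:5]=[CH2:1])[O:6][C:8]#[N:3]`

Let us draw the ring of atoms in which everything happens: C1, C5, C7, O6, C8, N3, six of them, and at the start the ring is open between N3 and C1. The reactant is `Fc1ccccc1[C@H:7]([CH:5]=[CH2:1])[O:6][C:8]#[N:3]`. C7 carries the fluorophenyl group, the vinyl group made of C5 and C1, and the oxygen O6 of the cyanate group. The product is `Fc1ccccc1/[CH:7]=[CH:5]/[CH2:1][N:3]=[C:8]=[O:6]`, where the nitrogen sits on C1 and the aryl-bearing carbon C7 has become part of the alkene.

We read the bookkeeping off the two drawings. N3-C1 forms. O6-C7 breaks. C7-C5 rises to a double bond and C5-C1 drops to a single bond, so the alkene moves over by one position. Within the three heteroatom-linked atoms, C8-O6 rises to a double bond, and N3-C8, drawn triple in the cyanate, is drawn double in the isocyanate.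

That leaves us with questions for the whiteboard. Do the breaking bond and the forming bond change in one motion, or one and then the other? Where along the way does the top of the path lie, and what do the two bonds look like there? How high is that top?

Two conventions before we walk. For everything we say about bonds, the charges are IAO charges and the bond orders are of Wiberg's kind, in the IAO basis. For the energies, barriers are counted from the minimum at the reactant end of the path; unless something else is named they are given in electronic energy, in the gas phase, at B3LYP-D3(BJ)/def2-SVP.

On the sequence, the calculation finds that along the path O6-C7 changes before N3-C1.

Now to the top of the path, where we look at the two distances across the ring, the one from oxygen to the benzylic carbon and the one from nitrogen to the terminal methylene carbon: at 31% of the stretch of the path in which the bonds change the electronic energy at B3LYP-D3(BJ)/def2-SVP in the gas phase is 9.4 kcal/mol above the minimum at the reactant end of the path, with N3-C1 at 2.68 Å (bond order 0.10), O6-C7 at 1.99 Å (0.36).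

As a height, then, this step has a 9.4 kcal/mol barrier in electronic energy above the minimum at the reactant end of the path at B3LYP-D3(BJ)/def2-SVP in the gas phase. On the same geometries, a second functional with a triple-zeta basis returns a 15.0 kcal/mol barrier in electronic energy above the minimum at the reactant end of the path at ωB97M-V/def2-TZVP//B3LYP-D3(BJ)/def2-SVP in the gas phase.

What remains is the product end. There we want to see where the nitrogen stands relative to C1, what is left between O6 and C7, and where the energy has gone relative to our starting minimum: at 99% of the stretch of the path in which the bonds change the electronic energy at B3LYP-D3(BJ)/def2-SVP in the gas phase is 20.1 kcal/mol below the minimum at the reactant end of the path, with N3-C1 at 1.52 Å (bond order 0.89), O6-C7 at 2.71 Å (0.01).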